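Start with the groups on or next to the reacting atoms, read off `Clc1ccc([C:6]#[N+:9][S-:3])cc1.NC(=O)[CH:5]=[CH2:8]>>NC(=O)[C@H:5]1[S:3][N:9]=[C:6](c2ccc(Cl)cc2)[CH2:8]1`. The first partner, `[S-:3][N+:9]#[C:6]c1ccc(Cl)cc1`, is a nitrile sulfide, a chain of three atoms: C6, N9, S3. C6 carries the aryl ring, a benzene ring with chlorine para to the point of attachment, and it is joined to N9 by a triple bond. N9 has a formal plus charge. S3 has a formal minus charge and N9 as its one neighbour, so nothing sits on the sulfur end. The second partner, `[CH2:8]=[CH:5]C(N)=O`, is acrylamide. C5 and C8 share its double bond. The carbonyl carbon of the primary amide group is bonded directly to C5, which also has one hydrogen. C8 is a bare methylene end with two hydrogens.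

Now the product side, `NC(=O)[C@@H:5]1[CH2:8][C:6](c2ccc(Cl)cc2)=[N:9][S:3]1`. It holds one new five-membered ring, made of the three chain atoms and the two alkene carbons. Note which end goes where: S3 ends up bonded to C5, the carbon with the amide, and C6, the carbon with the aryl ring, ends up bonded to C8, the methylene end. So C6-C8 forms and S3-C5 forms, and this is a cycloaddition in which no bond breaks. C8-C5 drops to a single bond. C6-N9 goes from triple to double, which leaves a ring imine carbon with the aryl ring on it. The sulfur and the nitrogen stay bonded to each other, and the formal charges on N9 and S3 are gone as drawn. The aryl ring and the amide group come through untouched, and C5 is now a stereocentre.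

How high is the barrier to closing this ring?

Energies are electronic, at B3LYP-D3(BJ)/def2-SVP; the barrier is counted from the complex of the two partners; each number in a solvent rests on single points at the gas-phase geometries and is set against the gas phase; 0.5 kcal/mol or less counts as about the same. The calculation gives this ring closure a barrier of 15.3 kcal/mol in the gas phase. With the conductor-like model, acetonitrile lowers the barrier by 2.7 kcal/mol; toluene lowers it by 1.4 kcal/mol. With SMD, acetonitrile lowers the barrier by 2.8 kcal/mol; toluene lowers it by 1.1 kcal/mol. Which of the two continuum models is used, the conductor-like one or SMD, moves the barrier by no more than 0.5 kcal/mol for either solvent. By charge is meant the IAO charge. The labelled atoms are, as drawn, S3, N9 and C6 of the chain and C5 and C8 of the alkene, and at them C6-C8 and S3-C5 form while C6-N9 goes from triple to double and C8-C5 from double to single. The labelled atoms bear about as much charge, whatever its sign, at the transition state as at the reactant end of the path. Of every 100 steps computed alike whose labelled atoms bear about as much charge, signs aside, at the transition state, acetonitrile in the conductor-like model lowers the barrier in 48, leaves it about the same in 35 and raises it in 17: this step is one of the 48 with the lower barrier; in SMD acetonitrile lowers this step's barrier.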